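Two bonds have to be made in `CO/[CH:2]=[CH:4]/COC/[CH:6]=[CH:1]/[CH:7]=[CH2:8]>>CO[C@@H:2]1[CH2:8][CH:7]=[CH:1][C@@H:6]2COC[C@H:4]21`: C8-C2 forms and C6-C4 forms. No bond has to be broken. C8-C7 drops to a single bond, C1-C6 drops to a single bond, C2-C4 drops to a single bond, and C7-C1 rises to a double bond.

Where do these atoms sit in the chain? Read from the methylene end, C8 is doubly bonded to C7, C7 is singly bonded to C1, and C1 is doubly bonded to C6. This is the diene, with C8 and C6 as its two ends. C6 carries a methylene group, which leads through an ether oxygen to a second methylene group and on to C4. C4 is doubly bonded to C2, and C2 carries the methoxy group. So the diene and its alkene partner stand in one molecule, joined by a three-atom tether.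

Which end meets which? The drawn product answers that: C8 meets C2, the carbon with the methoxy group, and C6 meets C4, the carbon with the tether.

What rings come out of this? The reactant has no ring and the product has two. The six-membered carbocycle runs through C8, C7, C1, C6, C4 and C2, and its one double bond lies between C7 and C1. The five-membered ring runs from C6 through a methylene group, the oxygen and a second methylene group to C4, and it is a cyclic ether. The two rings share the bond between C6 and C4. In the product as drawn, C2, C4 and C6 are stereocentres, and C8 is a methylene carbon inside the ring.

The transition state between these two ends has the trans shape. How high does it stand?

Energies are electronic, at B3LYP-D3(BJ)/def2-SVP; the barrier is counted from the minimum at the reactant end of the path; each number in a solvent rests on single points at the gas-phase geometries and is set against the gas phase; 0.5 kcal/mol or less counts as about the same.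

Between the two ends of this path the calculation finds a barrier of 25.6 kcal/mol in the gas phase.

Acetonitrile lowers the barrier by 0.2 kcal/mol in the conductor-like model and lowers it by 0.2 kcal/mol in SMD: both count as about the same as in the gas phase.

Toluene lowers the barrier by 0.1 kcal/mol in the conductor-like model and lowers it by 0.1 kcal/mol in SMD: both count as about the same as in the gas phase.

Acetonitrile and toluene leave the barrier about where the other does, 0.1 kcal/mol apart, both in the conductor-like model.

By charge is meant the IAO charge.

The labelled atoms are the six carbons C1, C2, C4, C6, C7 and C8 as drawn: at them C8-C2 forms, C6-C4 forms, C7-C1 rises to a double bond, and C8-C7, C1-C6 and C2-C4 each drop to a single bond.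

At the transition state the labelled atoms bear about as much charge, signs aside, as at the reactant end of the path.

In every 100 steps computed alike whose labelled atoms bear about as much charge, signs aside, at the transition state, acetonitrile in the conductor-like model lowers the barrier in 54, raises it in 13 and leaves it about the same in 33: this step belongs to the 33 with about the same barrier; in SMD acetonitrile leaves this step's barrier about the same.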